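Let me start from the drawing: `CS/[CH:6]=[CH:2]/[CH:1]=[CH2:5].c1coc(C[CH:7]=[O:9])n1>>CS[C@@H:6]1[CH:2]=[CH:1][CH2:5][C@H:7](Cc2ncco2)[O:9]1`. On the left sits a chain of four carbons with two double bonds. C6 carries the methylthio group, and C5 is a bare methylene end. C2 and C1 are the inner carbons, each with one hydrogen. The partner is an aldehyde: C7 is the carbonyl carbon, O9 is its oxygen, and a methylene link ties C7 to a five-membered ring holding oxygen and nitrogen.

As drawn, from left to right, this step is a hetero-Diels-Alder reaction of a diene with a heterodienophile.

Now the bonds. C5-C7 forms and C6-O9 forms, so the two chain ends close onto the carbonyl group, and the product has a ring of six atoms with O9 in it. C7-O9 drops to a single bond. C5-C1 and C2-C6 each drop to a single bond. C1-C2 rises to a double bond. The methylthio group stays on C6, and the methylene link stays on C7, so both groups stand on ring carbons bonded to O9.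

At the saddle point the reacting atoms form a ring of six atoms, and the shape is endo. The saddle point and the minima on both sides were optimised at B3LYP-D3(BJ)/def2-SVP, and every other level is a single point on those geometries. How high is the barrier at the geometry's own level? What do the single points give?

The level is B3LYP-D3(BJ)/def2-SVP in the gas phase, the energies are given in electronic energy and a barrier is counted from the separated molecules, unless something else is named. I begin where the geometry was found, and the calculation gives a barrier of 11.3 kcal/mol at B3LYP-D3(BJ)/def2-SVP in the gas phase, in electronic energy, above the separated molecules. The first single point carries a barrier of 15.3 kcal/mol at M06-2X/6-311+G(d,p)//B3LYP-D3(BJ)/def2-SVP in the gas phase, in electronic energy, above the separated molecules. The second single point carries a barrier of 16.9 kcal/mol at ωB97M-V/def2-TZVP//B3LYP-D3(BJ)/def2-SVP in the gas phase, in electronic energy, above the separated molecules.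

Now the product side, in the same order of levels. I start with a -29.2 kcal/mol reaction energy at B3LYP-D3(BJ)/def2-SVP in the gas phase, in electronic energy, between the separate, relaxed molecules of the two sides. Next I write down a -31.4 kcal/mol reaction energy at M06-2X/6-311+G(d,p)//B3LYP-D3(BJ)/def2-SVP in the gas phase, in electronic energy, between the separate, relaxed molecules of the two sides. Then comes a -30.0 kcal/mol reaction energy at ωB97M-V/def2-TZVP//B3LYP-D3(BJ)/def2-SVP in the gas phase, in electronic energy, between the separate, relaxed molecules of the two sides.

Back to the barrier. What is the shift against the geometry's own level? I take the first single point now: from B3LYP-D3(BJ)/def2-SVP to M06-2X/6-311+G(d,p)//B3LYP-D3(BJ)/def2-SVP the barrier, counted from the separated molecules, rises by 4.0 kcal/mol; both barriers are in electronic energy in the gas phase. For the second single point, from B3LYP-D3(BJ)/def2-SVP to ωB97M-V/def2-TZVP//B3LYP-D3(BJ)/def2-SVP the barrier, counted from the separated molecules, rises by 5.6 kcal/mol; both barriers are in electronic energy in the gas phase.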